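Notes to self: reactant end of the path, nothing touched yet, every bond as drawn in `CO[C:1]1=[C:5](Cl)[C:4](=[O:6])[C:8](=[O:2])[O:10]1>>CO[C:1]([C:5](Cl)=[C:4]=[O:6])=[O:10].[C-:8]#[O+:2]`. The left side is one molecule, built on a five-membered ring of four carbons and one oxygen. Going round it: C1, C5, C4, C8, O10, and back to C1. C1 and C5 share the ring's one carbon-carbon double bond. C4 and C8 are neighbouring carbonyl carbons, C4 carrying O6 and C8 carrying O2. O10 is the ring oxygen, bonded to C8 on one side and to C1 on the other.

The step drawn here, read from left to right, is a loss of carbon monoxide from a furan-2,3-dione to an alpha-oxoketene.

The right side is two molecules, `CO[C:1](=[O:10])[C:5](Cl)=[C:4]=[O:6]` and `[C-:8]#[O+:2]`. Bookkeeping, then. Two bonds break, O10-C8 and C8-C4. Both of them belong to C8, so C8 leaves the ring with O2 still on it, as carbon monoxide. C8-O2 ends as the triple bond of that molecule, drawn with a formal minus charge on C8 and a formal plus charge on O2. The remaining atoms of the ring open out into a chain. O10 stays on C1, and O10-C1 rises to a double bond. C5-C1 drops to a single bond. C4-C5 rises to a double bond, which gives the ketene unit, C5 to C4 to O6. C4-O6 is drawn as a double bond on both sides of the arrow.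

Now what sits on the reacting atoms. C1 carries a methoxy group, and C5 carries a chlorine. Both stay in place on both sides of the arrow. C4 and C8 carry nothing beyond their ring neighbours and their carbonyl oxygens, and the only hydrogens in the whole molecule are those of the methyl in the methoxy group. C1 ends as the carbon of a methyl ester, bonded to the methoxy oxygen, to O10 and to C5, and that ester group sits on C5 next to the chlorine.

How far a bond has come means the share that it has made of its change in Wiberg bond order between the path's two ends; energies are electronic, at B3LYP-D3(BJ)/def2-SVP, in the gas phase, counted from the minimum at the reactant end of the path. The barrier comes to 20.2 kcal/mol, the reaction energy to +10.6 kcal/mol. The saddle point has O10-C8 at 2.15 Å (bond order 0.19) and C8-C4 at 2.03 Å (bond order 0.38). There the two breaking bonds have come 68% of their way on the mean; in its class, 158 steps computed alike, the median is 69% and eight of ten lie between 65% and 74%: this step lies inside that span. Up to a reaction energy of +18.8 kcal/mol, their median, these steps make up the less uphill half, with saddle points at a median of 67%; the other half at 72%: in this class the bonds have come less far at the saddle points of the less uphill steps; this step is of the less uphill half. Beside two other classes computed alike, from the most downhill on, each with its median reaction energy and the median of how far the bonds have come at its saddle points: 166 steps of the kind an intramolecular Diels-Alder reaction: -36.3 kcal/mol, 35%; 97 steps of the kind a transfer of two hydrogens from an amine borane to a carbonyl group: -15.3 kcal/mol, 38%; this step's own class, 158 steps: +18.8 kcal/mol, 69%. In 78 of every 100 steps of this step's class the bond that stands in O10-C8's place is further along at the saddle point than the one in C8-C4's, in 0 the other way round; in 22 the two are level or no call can be made; in this step O10-C8 is the further along. A next step of this step's class has 5 points to allow for around the class's median: eight of ten or more of its steps keep within that; less far the less uphill that next step is.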